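Two methyl groups on one ring carbon and a para-nitrophenyl group on a neighbouring ring carbon are the substituents that stand beside the carbonyl group in this step: `C[C:1]1(C)[C:9](=O)[CH:7]=[C:6]1c1ccc([N+](=O)[O-])cc1>>C[C:1](C)=[C:6](c1ccc([N+](=O)[O-])cc1)[CH:7]=[C:9]=O`. As drawn, from left to right, this step is an electrocyclic ring opening of a cyclobutenone to a vinylketene. The reactant `C[C:1]1(C)[C:9](=O)[CH:7]=[C:6]1c1ccc([N+](=O)[O-])cc1` is built on a four-membered ring of carbon atoms, which runs C1, C9, C7, C6 and back to C1. C1 is the quaternary ring carbon: it bears the two methyl groups and is bonded to C9 and C6 within the ring. C9 is the carbonyl carbon, bonded to C1 and C7 in the ring, with its oxygen outside the ring. C7 bears a hydrogen as its one substituent and is joined to C6 by the double bond of the ring. C6 bears the para-nitrophenyl group, in which the nitro group stands opposite the point of attachment on the benzene ring. C9 and C6 lie diagonally across the ring from each other, and each of them is bonded to C1. One bond breaks in this step: C9-C1, the ring bond between the carbonyl carbon and the carbon with the two methyl groups. C9-C7 rises to a double bond. C7-C6 drops to a single bond. C6-C1 rises to a double bond. The vinylketene `C[C:1](C)=[C:6]([CH:7]=[C:9]=O)c1ccc([N+](=O)[O-])cc1` is an open chain: C9 now bears two double bonds, one to C7 and one to its oxygen, and C1 is the end of a new carbon-carbon double bond, with the two methyl groups on it and the para-nitrophenyl group on its partner C6. The geometries come from B3LYP-D3(BJ)/def2-SVP; the barriers, electronic energies in the gas phase, count from the reactant at its lowest located minimum. At B3LYP-D3(BJ)/def2-SVP this step's barrier is 27.6 kcal/mol, at ωB97M-V/def2-TZVP 30.9 kcal/mol: a move by +3.3 kcal/mol. That move has a median of +3.4 kcal/mol in its class (578 steps computed alike) and runs from +2.4 kcal/mol to +4.4 kcal/mol in eight of ten: this step lies inside that span. A next step of this class computed alike: its barrier at B3LYP-D3(BJ)/def2-SVP plus the class's median, give or take 1.0 kcal/mol, is what to expect at ωB97M-V/def2-TZVP: it held in eight of ten or more of these steps. This step's own sum, 31.0 kcal/mol, misses its barrier at ωB97M-V/def2-TZVP by 0.1 kcal/mol: within the allowance.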